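What could the forecaster see? It had the structures, the bonds that change, the level and the medium. It had no number from the calculation. I start from the same place.

The step is `C[C:2]#[N+:5][O-:8].CC[C:6]#[C:4]C(=O)OC>>CC[c:6]1[c:2](C)[n:5][o:8][c:4]1C(=O)OC`. The step drawn here, read from left to right, is a 1,3-dipolar cycloaddition of a nitrile oxide to an alkyne. Partner A is `C[C:2]#[N+:5][O-:8]`, which bears C2, N5 and O8, and partner B is `CC[C:6]#[C:4]C(=O)OC`, which bears C4 and C6.

I read the structures. In partner A, C2 carries a methyl group and a triple bond to N5. N5 bears the formal plus charge and O8 the formal minus charge. In partner B, a triple bond joins C6 to C4. C6 carries an ethyl group. C4 carries the methyl ester. Two bonds form: C2-C6 and O8-C4. So the two ends of partner A close onto the two alkyne carbons, and a ring of five atoms appears: C2, N5, O8, C4, C6. The ethyl group ends up on the ring carbon next to the one with the methyl group. The ester ends up on the ring carbon bonded to O8.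

Now the forecaster's reasoning. The forecaster reasoned that the ester would pull on the alkyne and lower its empty orbital. It reasoned that the filled orbital of partner A would then do the main work. The forecaster argued that oxygen should carry the largest coefficient in that orbital. It expected the largest coefficient of the empty orbital on C6. The forecaster concluded that oxygen meeting the ester carbon would be the electronically less favoured orientation. It expected a barrier somewhat above that of the opposite orientation. The forecaster assumed that alkynes would react somewhat less readily than the matching alkenes. Both points should push the barrier upward, and the forecaster judged that one firm figure could be named.

For the lengths, the forecaster reasoned that C2-C6 would join two carbons with good overlap. It expected O8-C4 to stand at a greater distance, since the oxygen should trail in this orientation. It thought both bonds would remain long. The forecaster concluded that the alkyne would be only partly bent and that the transition state should be early.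

Now I go to the calculation, one item at a time.

I take the carbon-carbon bond. The optimised structure has C2-C6 measuring 2.18 Å at the transition state. The forecast of 2.20 Å for C2-C6 came out 0.02 Å too long, which counts as a hit. The path closes on C2-C6 measuring 1.43 Å at the product end of the path.

Now the oxygen side. In the same geometry I read O8-C4 measuring 2.38 Å at the transition state. The forecast of 2.40 Å for O8-C4 came out 0.02 Å too long, which counts as a hit. On this side the path ends with O8-C4 measuring 1.35 Å at the product end of the path.

I check the motion at this point. Here I have a single imaginary frequency of 412i cm-1. I split that mode by bond. C2-C6 makes up 75% of the stretching of the two forming bonds in the imaginary mode, and O8-C4 makes up 25% of the stretching of the two forming bonds in the imaginary mode.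

Lengths are one gauge, and I want a second: by bond order is meant the Wiberg bond order in the IAO basis, by charge the IAO charge, at B3LYP-D3(BJ)/def2-SVP. I compare the two new contacts. The bond order of C2-C6 at the transition state, 0.29, is larger than that of O8-C4, 0.18. Now, how far has each come? C2-C6 has made 23% of its change in bond order at the transition state, and O8-C4 has made 16% of its change in bond order. On average the two forming bonds stand at 20% of their change in bond order. I also note a synchronicity of 0.80 at the transition state.

The other three changing bonds come next. The computed values are an N5-O8 bond order of 1.43 at the transition state, a C2-N5 bond order of 2.11 and a C6-C4 bond order of 2.49. Along the path O8-C4 lags behind C2-C6, and along the path the bonds change in one stage. The blind forecast that the transition state would be early holds: the saddle point is early.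

Charge comes next. Partner A has given up 0.05 e of charge at the transition state, and partner B has taken up 0.05 e of charge at the transition state. O8 shows a charge of -0.40 e on O8 at the reactant end of the path and a charge of -0.30 e on O8 at the transition state.

Energies are left. Before any of them I fix the terms: energies are given in electronic energy at ωB97M-V/def2-TZVP//B3LYP-D3(BJ)/def2-SVP in the gas phase, unless something else is named, and a barrier is counted from the complex of the two partners. I begin with the whole step, which has a reaction energy in electronic energy between the minima at the two ends of the path at ωB97M-V/def2-TZVP//B3LYP-D3(BJ)/def2-SVP in the gas phase that comes to -78.5 kcal/mol. Then I turn to the cost of bending the partners. The electronic distortion energy of partner A at B3LYP-D3(BJ)/def2-SVP in the gas phase, 16.4 kcal/mol, is larger than that of partner B, 7.9 kcal/mol. I put the pieces of the climb side by side. The 16.4 kcal/mol of electronic energy to distort partner A, the 7.9 kcal/mol of electronic energy to distort partner B and the electronic interaction energy of -12.9 kcal/mol between them add up to the barrier of 11.4 kcal/mol in electronic energy above the separated molecules at B3LYP-D3(BJ)/def2-SVP in the gas phase.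

One barrier remains. The calculation arrives at a barrier of 21.6 kcal/mol in electronic energy above the complex of the two partners at ωB97M-V/def2-TZVP//B3LYP-D3(BJ)/def2-SVP in the gas phase. The blind forecast of 15.0 kcal/mol for the barrier in electronic energy above the complex of the two partners at ωB97M-V/def2-TZVP//B3LYP-D3(BJ)/def2-SVP in the gas phase came out 6.6 kcal/mol too low.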